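`C[C:6](=[O:9])[N:1](C)[SiH2:4]c1ccccc1`

The bonds to account for are Si4-O9 and Si4-N1, in the reaction `C[C:6](=[O:9])[N:1](C)[SiH2:4]c1ccccc1>>C/[C:6]([O:9][SiH2:4]c1ccccc1)=[N:1]\C`. The step drawn here, read from left to right, is a 1,3-shift of a silyl group from nitrogen to oxygen.

The molecule on the left is an amide. Its nitrogen, N1, carries three groups: a methyl group, the carbonyl carbon C6 and the silicon Si4. C6 carries a methyl group of its own and is double-bonded to the oxygen O9. Si4 carries two hydrogens and a phenyl group, and N1 is its fourth neighbour.

The molecule on the right is built from the same atoms, so it is an isomer of the amide. On this side Si4 sits on O9, with its two hydrogens and its phenyl group still in place. N1 keeps its methyl group and no longer has silicon as a neighbour. C6 keeps its methyl group and stays bonded to both N1 and O9.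

Now take the changes one bond at a time. Si4-O9 forms: the oxygen, which had C6 as its one neighbour on the left, takes on the silicon. Si4-N1 breaks: the nitrogen goes from three neighbours to two. N1-C6 rises to a double bond. C6-O9 drops to a single bond. Those four bonds are the whole of the change.

A chemist can also read the step as a chain of three atoms, N1, C6 and O9, with C6 in the middle. Silicon is bonded to one end of that chain on the left and to the other end on the right. C6 is never bonded to silicon on either side, and its own three neighbours are the same atoms throughout. The bonds from silicon to its two hydrogens and to the phenyl ring are drawn alike on both sides. The same goes for the bonds that tie the two methyl groups to N1 and C6. At the reacting atoms, then, the silicon brings a phenyl group and two hydrogens, the nitrogen brings a methyl group, and the carbon in the middle brings a methyl group.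

At B3LYP-D3(BJ)/def2-SVP in the gas phase: electronic energies, counted from the minimum at the reactant end of the path; a bond's progress is the share made of its change in Wiberg bond order between the path's two ends. The step has a barrier of 14.3 kcal/mol and a reaction energy of +5.5 kcal/mol. The saddle point has Si4-O9 at 1.92 Å (bond order 0.46) and Si4-N1 at 2.04 Å (bond order 0.44). On the mean the two forming and breaking bonds have come 55% of their way at the saddle point; the 46 steps of its class computed alike show a median of 51%, eight of ten between 48% and 55%: this step lies at the upper edge of that span. Of these steps the half with a reaction energy of +9.2 kcal/mol or under has its saddle points at a median of 49%, the other half at 53%: in this class the bonds have come less far at the saddle points of the less uphill steps; this step is of the less uphill half. Over 87 classes computed alike the classes' saddle points lie at a median of 27% in the most downhill third of the classes, by their median reaction energies (-107.9 kcal/mol to -31.5 kcal/mol), of 39% in the middle third and of 51% in the third at the uphill end (-9.5 kcal/mol to +39.7 kcal/mol); this step's class, at +9.2 kcal/mol, stands in the last third; for related steps textbooks know this direction, the more downhill the earlier the saddle point, as the Hammond postulate.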